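`C=[C:6]([C:11](N)=O)[C@@H:10](C)[OH:12]>>C=[C:6]=[CH:10]C.N[C:11](=O)[OH:12]` is the first reaction, and `[H]/N=[C:9](\C)[C:4](C)(OO)[OH:5]>>[H]/N=[CH:9]\C.C[C:4](OO)=[O:5]` is the second reaction. How close do the barrier of the hydroxy amide that falls apart into an allene and carbamic acid and the barrier of the hydroperoxide that falls apart into an imine and peracetic acid lie, in electronic energy and in free energy alike?

The first reaction starts from an unsaturated amide with a secondary alcohol next to its double bond. C6 is the hub of the molecule: it bears a methylene end through a double bond, the amide carbon C11 and the alcohol carbon C10. C11 carries an amino group and a carbonyl oxygen. C10 carries a methyl group, a hydrogen and the hydroxyl oxygen O12, and it is the one stereocentre drawn.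

Four bonds change in the amide. C11-O12 forms, between the amide carbon and the hydroxyl oxygen. C11-C6 breaks, and the amide group leaves the carbon chain. C10-O12 breaks, and the oxygen leaves the alcohol carbon with its hydrogen still on it. C10-C6 rises to a double bond. The reacting atoms C6, C10, O12 and C11 make up a ring of four atoms at the transition state.

The products of this reaction are new in two ways. The double bond from the methylene end to C6 is drawn on both sides, and C6 now stands between two double bonds, in an allene whose C10 bears the methyl group and the hydrogen. C11 has become the central carbon of carbamic acid, with its amino group, its carbonyl oxygen and O12 as a new hydroxyl group.

The second reaction starts from a hydroperoxide whose carbon also bears a hydroxyl group. C4 bears a methyl group, the hydroperoxy group, the oxygen O5 with its hydrogen H5, and the imine carbon C9. C9 carries a methyl group and a double bond to a nitrogen, and that nitrogen bears a hydrogen of its own.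

Four bonds change here too. C9-H5 forms, between the imine carbon and the hydroxyl hydrogen. O5-H5 breaks, and the hydroxyl group gives up its hydrogen. C4-C9 breaks, and the imine part leaves the peroxide part. C4-O5 rises to a double bond. The reacting atoms C9, C4, O5 and H5 make up a ring of four atoms at the transition state.

The products here are an imine and a peracid. C9 now bears the former H5 in the place where C4 stood, and its methyl group and its nitrogen remain as drawn. C4 is now the carbonyl carbon of peracetic acid, with its methyl group and its hydroperoxy group still on it. The link between the two peroxide oxygens is drawn intact on both sides.

The hydrogens sit in different places in the two starting molecules. In the amide they lie on the methylene end, on the amino group, on C10, on its methyl group and on O12. In the hydroperoxide they lie on the two methyl groups, on the imine nitrogen, on the outer peroxide oxygen and on O5. Of all these, H5 alone is named here, after the oxygen on which it starts.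

The two drawings share a plan. In each, one bond forms, two bonds break, one of them between two carbons, and one further bond rises to a double bond. The atom that crosses the ring is an oxygen with its hydrogen in the first reaction and a bare hydrogen in the second reaction. The new double bond lies between two carbons in the first reaction and between carbon and oxygen in the second reaction. Nitrogen sits in an amide group in the first reaction and in an imine in the second reaction, and a peroxide group appears in the second reaction alone.

Read across the two drawings, in the second reaction a hydrogen is among the atoms whose bonds form or break, in the first reaction none is; both start from one molecule and end as more than one; the two are paired because their electronic barriers lie within 5.0 kcal/mol, their heavy atoms within three, they share no molecule and are not of one class.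

All barriers here stand at ωB97M-V/def2-TZVP on geometries from B3LYP-D3(BJ)/def2-SVP in the gas phase; each barrier is counted from the minimum at the reactant end of the path. Zero-point and thermal terms come from a frequency calculation at B3LYP-D3(BJ)/def2-SVP, at 298.15 K.

The first reaction's barrier in kcal/mol: electronic energy 83.7; with zero-point energy 79.7; enthalpy 80.0; free energy (harmonic, 1 atm) 79.7; free energy (low modes after Grimme, 1 M) 79.4.

For the second reaction, in kcal/mol: 84.3 in electronic energy, 78.8 with zero-point energy, 79.0 as an enthalpy, 78.2 as a free energy (harmonic, 1 atm), 78.4 as a free energy (low modes after Grimme, 1 M).

From 1 atm to 1 M neither free-energy barrier moves: in each reaction one species becomes one saddle point. Apart from the standard state, the last step moves the first reaction's barrier by about -0.2 and the second's by about +0.2 kcal/mol: the low modes' treatment after Grimme.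

In electronic energy and in free energy (low modes after Grimme, 1 M) alike the two barriers lie within 1.0 kcal/mol of each other.

Step by step, the first reaction's barrier less the second's changes by +1.5 with zero-point energy, by +0.1 on the way to enthalpy, by +0.5 on the way to free energy and by -0.5 kcal/mol in the last step: together +1.6 kcal/mol, from -0.6 kcal/mol in electronic energy to +1.0 kcal/mol in free energy (low modes after Grimme, 1 M); a plus raises the first reaction's barrier against the second's.

No other step moves the gap as far as zero-point energy does; among pairs of this kind (a hydrogen at the changing bonds in one reaction alone; both from one molecule to more than one) chosen as this one is, computed alike, in which one step leads at all, it is that step in 81 of every 100.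

Zero-point energy shifts the second reaction's barrier by -5.5 and the first reaction's by -4.0 kcal/mol; the lower of the two steps is the second reaction's.

O5-H5 sits on C4, the carbon of the hydroperoxide that bears the methyl group and the hydroperoxy group, and it is the hydroxyl bond whose hydrogen ends on C9.

The drawings show nine bonds to hydrogen at the start of the first reaction and nine at the start of the second.

Above 2,500 cm-1 the first reaction has nine modes in the reactant and nine at the saddle point, the second nine and eight; in both the first count equals the number of bonds to hydrogen atoms; O5-H5, the one bond to hydrogen that breaks in the second reaction, stands beside one such mode that is missing at its saddle point; the first reaction has no bond to hydrogen that breaks and keeps every such mode.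

The modes above 2,500 cm-1 move the first reaction's barrier by 0.0 and the second's by -5.8 kcal/mol: the second reaction's part is the lower; all other modes together move the first's by -4.0 and the second's by +0.3 kcal/mol.

In this pair, as in 82 of 100 of its kind, the lower zero-point step is that of the reaction with a hydrogen among the atoms whose bonds form or break; here every pair of the kind is counted, whichever step leads, and only the two zero-point steps are compared.

The modes above 2,500 cm-1 are the stretches of the bonds to hydrogen; in the second reaction the hydrogen whose bond breaks has no such stretch at the saddle point, and that stretch's zero-point energy comes off the barrier; all other modes together close again 4.3 kcal/mol of the gap of 5.8 kcal/mol that the modes above 2,500 cm-1 put between the two zero-point steps.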